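`C=CC[N+:6](=[CH2:4])[O-:1].C1CC1[CH:7]=[CH2:8]`

Let us start with what the board shows. Both reactions use the same nitrone, `C=CC[N+:6](=[CH2:4])[O-:1]`: an allyl group on N6, with the methylene carbon C4 and the oxygen O1 as its two reacting ends. The partner in each case is a terminal alkene with C7 and C8 as its two carbons. C8 is a bare methylene end, and C7 carries the one group we vary: a cyclopropyl ring in `[CH2:8]=[CH:7]C1CC1` and a methoxycarbonyl group in `[CH2:8]=[CH:7]C(=O)OC`. Two bonds form, C4-C8 and O1-C7. C4-N6 drops to a single bond, as does C8-C7. At the transition state the reacting atoms form a ring of five atoms. The group we change therefore sits directly on an atom that gains a bond.

What should that change do? The forecaster reasoned that the ester group would lower the empty orbital of the alkene and, mistakenly, that it would polarize the double bond in the right sense: the ester makes C8 the electrophilic carbon, but the nitrone's nucleophilic end, O1, bonds to C7. The forecaster thought the cyclopropyl ring would act as a weak donor, and that its alkene would behave roughly like a plain monosubstituted one. The forecaster concluded that the methoxycarbonyl member should have the clearly lower barrier, by a gap of the kind that separates an activated alkene from an unactivated one.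

Energies are given in electronic energy at ωB97M-V/def2-TZVP//B3LYP-D3(BJ)/def2-SVP in the gas phase, unless something else is named, and a barrier is counted from the separated molecules. The members are compared by their endo transition states, and the exo ones are left out. The blind forecast that the methoxycarbonyl member would have the lower barrier holds: the barrier in electronic energy above the separated molecules at ωB97M-V/def2-TZVP//B3LYP-D3(BJ)/def2-SVP in the gas phase for the methoxycarbonyl member, 6.7 kcal/mol, is lower than that for the cyclopropyl member, 12.8 kcal/mol. Going from the cyclopropyl ring to the methoxycarbonyl group on C7, the barrier in electronic energy above the separated molecules at ωB97M-V/def2-TZVP//B3LYP-D3(BJ)/def2-SVP in the gas phase of the methoxycarbonyl member lies 6.1 kcal/mol below that of the cyclopropyl member. The blind forecast of 4.0 kcal/mol for the gap by which the methoxycarbonyl member would lie below the other, both barriers taken in electronic energy above the separated molecules at ωB97M-V/def2-TZVP//B3LYP-D3(BJ)/def2-SVP in the gas phase, came out 2.1 kcal/mol too small. For comparison, the barrier in electronic energy above the separated molecules at B3LYP-D3(BJ)/def2-SVP in the gas phase for the methoxycarbonyl member, -0.3 kcal/mol, is lower than that for the cyclopropyl member, 7.4 kcal/mol.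

Now we take the two transition states one bond at a time. The bond orders are of Wiberg's kind, in the IAO basis, at B3LYP-D3(BJ)/def2-SVP. The group we changed stands on C7, and the bond to ask about next is O1-C7. In the optimised structures, O1-C7 at the transition state of the methoxycarbonyl member, 2.26 Å, is longer than that bond at the transition state of the cyclopropyl member, 2.20 Å. The share of its change in bond order that O1-C7 has made at the transition state of the cyclopropyl member, 33%, and that at the transition state of the methoxycarbonyl member, 28%, are about the same.

The other new bond joins C4 to C8, the carbon that carries none of our groups. Here C4-C8 at the transition state of the cyclopropyl member, 2.15 Å, is longer than that bond at the transition state of the methoxycarbonyl member, 2.05 Å. For this bond, C4-C8 has made 42% of its change in bond order at the transition state of the cyclopropyl member, while C4-C8 has made 47% of its change in bond order at the transition state of the methoxycarbonyl member. Within the ester case, C4-C8 is further along than O1-C7 at the transition state of the methoxycarbonyl member. Stepping back to the whole path, the transition state is early in both members.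

The step ends in the products `C=CCN1CC[C@@H](C2CC2)O1` and `C=CCN1CC[C@H](C(=O)OC)O1`. The reaction energy in electronic energy between the separate, relaxed molecules of the two sides at ωB97M-V/def2-TZVP//B3LYP-D3(BJ)/def2-SVP in the gas phase for the methoxycarbonyl member, -33.7 kcal/mol, is higher than that for the cyclopropyl member, -35.7 kcal/mol.

And the C4-C8 distance at the transition state, does it go along with the barrier here?

In this pair the lower barrier in electronic energy above the separated molecules at ωB97M-V/def2-TZVP//B3LYP-D3(BJ)/def2-SVP in the gas phase goes with the shorter C4-C8 distance at the transition state.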